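Student: When someone quotes the barrier of this ring closure, which number do they mean?

Tutor: Start with the groups next to the reacting atoms in the drawing: `FC(F)(F)[C:7]([CH+][C:3](C(F)(F)F)=[CH2:1])=[CH2:4]>>FC(F)(F)[C+:7]1C=[C:3](C(F)(F)F)[CH2:1][CH2:4]1`. The reacting atoms on the left are the methylene ends C1 and C4. C1 is doubly bonded to C3 and C4 is doubly bonded to C7, and each of C3 and C7 carries a trifluoromethyl group. The cationic carbon stands between C3 and C7. C4-C1 forms, while C3-C1 and C4-C7 each drop to a single bond and the bond between C3 and the central CH carbon rises to a double bond. The product on the right has a five-membered ring, with the positive charge drawn on C7. As drawn, from left to right, this step is a 4 pi electrocyclic ring closure of a pentadienyl cation.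

So how high is the barrier? How far does the number move with the kind of energy, with the method, and with the medium? And where does the step end?

Let us fix a reference point: what follows is electronic energy at ωB97M-V/def2-TZVP on geometries from B3LYP-D3(BJ)/def2-SVP in the gas phase wherever nothing else is named, with each barrier counted from the reactant at its lowest located minimum. On that footing the ring closure has a 7.2 kcal/mol barrier in electronic energy above the reactant at its lowest located minimum at ωB97M-V/def2-TZVP//B3LYP-D3(BJ)/def2-SVP in the gas phase.

Now keep the same saddle point and go through the kinds of energy. Moving on from the bare electronic energy, the step carries a 6.4 kcal/mol barrier in electronic energy with zero-point energy above the reactant at its lowest located minimum at ωB97M-V/def2-TZVP//B3LYP-D3(BJ)/def2-SVP in the gas phase. Next stands a 6.1 kcal/mol barrier in enthalpy above the reactant at its lowest located minimum at ωB97M-V/def2-TZVP//B3LYP-D3(BJ)/def2-SVP in the gas phase. Free energy enters as a 5.7 kcal/mol barrier in free energy (harmonic, 1 atm) above the reactant at its lowest located minimum at ωB97M-V/def2-TZVP//B3LYP-D3(BJ)/def2-SVP in the gas phase. The low-mode treatment brings a 6.3 kcal/mol barrier in free energy (low modes after Grimme, 1 atm) above the reactant at its lowest located minimum at ωB97M-V/def2-TZVP//B3LYP-D3(BJ)/def2-SVP in the gas phase.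

The standard state of a free energy for a dissolved species is the fixed reference concentration at which that species is counted. With that reference, the harmonic treatment brings a 5.7 kcal/mol barrier in free energy (harmonic, 1 M) above the reactant at its lowest located minimum at ωB97M-V/def2-TZVP//B3LYP-D3(BJ)/def2-SVP in the gas phase. The low-mode treatment brings a 6.3 kcal/mol barrier in free energy (low modes after Grimme, 1 M) above the reactant at its lowest located minimum at ωB97M-V/def2-TZVP//B3LYP-D3(BJ)/def2-SVP in the gas phase.

Next, hold the structures still and change the method. Keeping the structures of the saddle point and of the minima on both sides as B3LYP-D3(BJ)/def2-SVP gave them, the barrier in electronic energy above the reactant at its lowest located minimum in the gas phase is 9.4 kcal/mol at B3LYP-D3(BJ)/def2-SVP, 9.7 kcal/mol at M06-2X/6-311+G(d,p), 8.3 kcal/mol at ωB97X-D/6-311+G(d,p), 7.5 kcal/mol at ωB97X-D/def2-TZVP and 7.2 kcal/mol at ωB97M-V/def2-TZVP. Taking the other methods one at a time, set against B3LYP-D3(BJ)/def2-SVP, M06-2X/6-311+G(d,p)//B3LYP-D3(BJ)/def2-SVP moves the barrier, counted from the reactant at its lowest located minimum, by 0.3 kcal/mol, which counts as about the same, both in electronic energy in the gas phase. Next, set against B3LYP-D3(BJ)/def2-SVP, ωB97X-D/6-311+G(d,p)//B3LYP-D3(BJ)/def2-SVP lowers the barrier, counted from the reactant at its lowest located minimum, by 1.1 kcal/mol, both in electronic energy in the gas phase. Finally, set against B3LYP-D3(BJ)/def2-SVP, ωB97X-D/def2-TZVP//B3LYP-D3(BJ)/def2-SVP lowers the barrier, counted from the reactant at its lowest located minimum, by 1.9 kcal/mol, both in electronic energy in the gas phase.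

Last come the continuum models. For the first of them, going from the gas phase to a conductor-like polarizable continuum model of toluene at B3LYP-D3(BJ)/def2-SVP, in electronic energy, lowers the barrier, counted from the reactant at its lowest located minimum, by 1.8 kcal/mol. Likewise, going from the gas phase to the SMD (solvation model based on density) continuum model of toluene at B3LYP-D3(BJ)/def2-SVP, in electronic energy, lowers the barrier, counted from the reactant at its lowest located minimum, by 2.1 kcal/mol. Turning to a second solvent, going from the gas phase to a conductor-like polarizable continuum model of acetonitrile at B3LYP-D3(BJ)/def2-SVP, in electronic energy, lowers the barrier, counted from the reactant at its lowest located minimum, by 3.2 kcal/mol. In the same way, going from the gas phase to the SMD (solvation model based on density) continuum model of acetonitrile at B3LYP-D3(BJ)/def2-SVP, in electronic energy, lowers the barrier, counted from the reactant at its lowest located minimum, by 4.1 kcal/mol.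

And where does the ring closure lead? The path shows a reaction energy in electronic energy between the minima at the two ends of the path at B3LYP-D3(BJ)/def2-SVP in the gas phase that comes to -24.4 kcal/mol. The step has a reaction energy in electronic energy between the minima at the two ends of the path at ωB97M-V/def2-TZVP//B3LYP-D3(BJ)/def2-SVP in the gas phase that comes to -26.6 kcal/mol.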